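`CS[c:5]1o[cH:3][cH:6][cH:7]1.FC(F)[CH:2]=[O:4]`

The furan `CS[c:5]1[cH:7][cH:6][cH:3]o1` carries a methylthio group on C5, and the aldehyde carbon C2 bears the group that varies: difluoromethyl in `O=CC(F)F` and 2-chlorophenyl in `O=Cc1ccccc1Cl`. The difluoromethyl reaction is drawn as `CS[c:5]1o[cH:3][cH:6][cH:7]1.FC(F)[CH:2]=[O:4]>>CS[C@:5]12O[C@H:3]([CH:6]=[CH:7]1)[O:4][C@@H:2]2C(F)F`. C5-C2 forms and C3-O4 forms, while C2-O4 drops to a single bond. Inside the furan ring, C5-C7 and C6-C3 drop to single bonds and C7-C6 rises to a double bond. The varied group therefore sits directly on C2, an atom that gains a bond.

The forecaster reasoned that the sulfur group would make the furan nucleophilic and that the aldehyde would be the electron acceptor. The forecaster reasoned that the barrier would fall as the carbonyl grew more electrophilic. The difluoromethyl group was thought to pull electron density from C2 through the sigma framework. The 2-chlorophenyl group was thought to conjugate with the carbonyl and stabilise the aldehyde, and that conjugation should be partly lost on the way to the transition state. The forecaster expected the difluoromethyl member to have the lower barrier and put a figure on the gap.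

Unless something else is named, barriers are counted from the separated molecules and given in electronic energy, in the gas phase, at ωB97M-V/def2-TZVP//B3LYP-D3(BJ)/def2-SVP. The blind forecast that the difluoromethyl member would have the lower barrier holds: the barrier in electronic energy above the separated molecules at ωB97M-V/def2-TZVP//B3LYP-D3(BJ)/def2-SVP in the gas phase for the 2-chlorophenyl member, 23.7 kcal/mol, is higher than that for the difluoromethyl member, 18.4 kcal/mol. On the size of the difference, the blind forecast of 5.0 kcal/mol for the gap by which the difluoromethyl member would lie below the other, both barriers taken in electronic energy above the separated molecules at ωB97M-V/def2-TZVP//B3LYP-D3(BJ)/def2-SVP in the gas phase, came out 0.3 kcal/mol too small, which counts as a hit. In the calculation, the barrier in electronic energy above the separated molecules at ωB97M-V/def2-TZVP//B3LYP-D3(BJ)/def2-SVP in the gas phase of the difluoromethyl member lies 5.3 kcal/mol below that of the 2-chlorophenyl member.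

Each member's transition state has the reacting atoms in a ring of six atoms, endo. The bond orders are of Wiberg's kind, in the IAO basis and the charges are IAO charges, at B3LYP-D3(BJ)/def2-SVP. The group stands on C2, the next question concerns C5-C2 and its partner C3-O4. At the transition state of the 2-chlorophenyl member, C5-C2 and C3-O4 are about equally far along. Across the pair, the synchronicity at the transition state of the difluoromethyl member, 0.82, is smaller than that at the transition state of the 2-chlorophenyl member, 1.00. The two members are about the same in the mean share of their change in bond order that the two forming bonds have made, the charge on C5, the charge on C3 and the charge on C2, all at the transition state. O4 is the carbonyl oxygen that receives the bond from C3, and there the charge on O4 at the transition state of the difluoromethyl member, -0.47 e, is more negative than that at the transition state of the 2-chlorophenyl member, -0.44 e. Along the path, the transition state is central in both members. At the end of the step, the reaction energy in electronic energy between the separate, relaxed molecules of the two sides at ωB97M-V/def2-TZVP//B3LYP-D3(BJ)/def2-SVP in the gas phase for the difluoromethyl member, -3.8 kcal/mol, is lower than that for the 2-chlorophenyl member, 2.4 kcal/mol. For comparison, the barrier in electronic energy above the separated molecules at B3LYP-D3(BJ)/def2-SVP in the gas phase for the difluoromethyl member, 16.1 kcal/mol, is lower than that for the 2-chlorophenyl member, 21.9 kcal/mol.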